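How high is the barrier of this step, and from where do I count it?

Start with the drawing: `CC(C)(C)[CH:2]=[N+:4]=[N-:1].CO[C:6]#[CH:8]>>CO[C:6]1=[CH:8][N:1]=[N:4][C@@H:2]1C(C)(C)C`. A tert-butyl group sits on C2, the carbon end of the diazo unit, and one hydrogen sits there too. C2 is bonded to N4, and N4 to the terminal N1. On the other partner a methoxy group sits on C6 of the triple bond, and C8 at the other end carries a hydrogen. C2-C6 and N1-C8 are the two new bonds, C2-N4 drops to a single bond, and C6-C8 drops to a double bond. The product ring holds five atoms: C2, C6, C8, N1 and N4. The step drawn here, read from left to right, is a 1,3-dipolar cycloaddition of a diazo compound to an alkyne.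

Before any number, think about what one would expect from the structures alone. The forecaster reasoned that the methoxy group would act as an electron donor. It reasoned that a diazo compound should prefer an electron-poor partner, and that the electronic match should be only moderate. It expected the tert-butyl group on C2 to hinder the alkyne's approach at a forming bond. It thought that the linear alkyne must bend on the way, and that the bending should add to the barrier. All of these features would raise the barrier. For the whole step, the forecaster argued that pi bonding would be traded for new single bonds, which should release energy. It expected the tert-butyl group to temper that release. It judged that a ring with a tetrahedral C2 would gain no extra stabilisation.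

One convention first: energies are given in electronic energy at ωB97M-V/def2-TZVP//B3LYP-D3(BJ)/def2-SVP in the gas phase and a barrier is counted from the separated molecules, unless something else is named. On that footing the step has a barrier of 12.2 kcal/mol above the separated molecules, in electronic energy at ωB97M-V/def2-TZVP//B3LYP-D3(BJ)/def2-SVP in the gas phase. The blind forecast of 17.0 kcal/mol for the barrier in electronic energy above the separated molecules at ωB97M-V/def2-TZVP//B3LYP-D3(BJ)/def2-SVP in the gas phase was 4.8 kcal/mol too high.

Now the starting point. The two partners can also be counted from the complex they form. From that complex the step has a barrier of 15.8 kcal/mol above the complex of the two partners, in electronic energy at ωB97M-V/def2-TZVP//B3LYP-D3(BJ)/def2-SVP in the gas phase. Counted from the complex of the two partners the barrier in electronic energy at B3LYP-D3(BJ)/def2-SVP in the gas phase is 5.1 kcal/mol higher than counted from the separated molecules. Keep basis-set superposition in mind: with a double-zeta basis, partners that sit close use each other's basis functions, so the complex and the saddle point both come out a few kcal/mol too low relative to the separated molecules.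

Next, keep the geometries and change the level of theory. On the geometries optimised at B3LYP-D3(BJ)/def2-SVP, the saddle point's and those of the minima on both sides, the barrier in electronic energy above the separated molecules in the gas phase comes to 8.8 kcal/mol at B3LYP-D3(BJ)/def2-SVP, 14.0 kcal/mol at M06-2X/def2-TZVP, 10.8 kcal/mol at PBE0-D3(BJ)/def2-TZVP, 11.9 kcal/mol at ωB97X-D/def2-SVP and 12.2 kcal/mol at ωB97M-V/def2-TZVP. Each shift below starts from the level of the geometries. Going from B3LYP-D3(BJ)/def2-SVP to PBE0-D3(BJ)/def2-TZVP//B3LYP-D3(BJ)/def2-SVP, in electronic energy in the gas phase, raises the barrier, counted from the separated molecules, by 2.0 kcal/mol. In the same way, going from B3LYP-D3(BJ)/def2-SVP to ωB97X-D/def2-SVP//B3LYP-D3(BJ)/def2-SVP, in electronic energy in the gas phase, raises the barrier, counted from the separated molecules, by 3.1 kcal/mol. The third comparison runs like this: going from B3LYP-D3(BJ)/def2-SVP to M06-2X/def2-TZVP//B3LYP-D3(BJ)/def2-SVP, in electronic energy in the gas phase, raises the barrier, counted from the separated molecules, by 5.2 kcal/mol.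

Solvent comes last, and each of its two media appears under two continuum models. Going from the gas phase to the SMD (solvation model based on density) continuum model of toluene at B3LYP-D3(BJ)/def2-SVP, in electronic energy, moves the barrier, counted from the separated molecules, by 0.7 kcal/mol: the two values count as about the same. With the other model of that medium, going from the gas phase to a conductor-like polarizable continuum model of toluene at B3LYP-D3(BJ)/def2-SVP, in electronic energy, raises the barrier, counted from the separated molecules, by 1.3 kcal/mol. Turning to the second medium, going from the gas phase to the SMD (solvation model based on density) continuum model of acetonitrile at B3LYP-D3(BJ)/def2-SVP, in electronic energy, raises the barrier, counted from the separated molecules, by 1.4 kcal/mol. Its other model completes the set: going from the gas phase to a conductor-like polarizable continuum model of acetonitrile at B3LYP-D3(BJ)/def2-SVP, in electronic energy, raises the barrier, counted from the separated molecules, by 2.3 kcal/mol.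

Where does the step lead? The step has a reaction energy that comes to -61.9 kcal/mol between the minima at the two ends of the path, in electronic energy at B3LYP-D3(BJ)/def2-SVP in the gas phase. The path shows a reaction energy that comes to -65.0 kcal/mol between the minima at the two ends of the path, in electronic energy at ωB97M-V/def2-TZVP//B3LYP-D3(BJ)/def2-SVP in the gas phase. The two sides show a reaction energy that comes to -68.6 kcal/mol between the separate, relaxed molecules of the two sides, in electronic energy at ωB97M-V/def2-TZVP//B3LYP-D3(BJ)/def2-SVP in the gas phase. The blind forecast of -38.0 kcal/mol for the reaction energy in electronic energy between the separate, relaxed molecules of the two sides at ωB97M-V/def2-TZVP//B3LYP-D3(BJ)/def2-SVP in the gas phase was 30.6 kcal/mol too high.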